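`O=c1o[cH:9][c:2](C(F)(F)F)[cH:1][cH:8]1.[CH:5]#[CH:7]>>O=C1O[C@@H:9]2[C:2](C(F)(F)F)=[CH:1][C@H:8]1[CH:5]=[CH:7]2`

`O=c1o[cH:9][c:2](C(F)(F)F)[cH:1][cH:8]1.c1ccc([C:5]#[CH:7])nc1>>O=C1O[C@H:9]2[C:2](C(F)(F)F)=[CH:1][C@@H:8]1[C:5](c1ccccn1)=[CH:7]2`

One class holds both reactions shown: taken from left to right as drawn, either one is a Diels-Alder reaction of a 2-pyrone with an alkyne.

Same pyrone on the left in both members: a six-membered ring made of the ring oxygen, the carbonyl carbon, C8, C1, C2 and C9, with the trifluoromethyl group on C2. C9 is bonded to the ring oxygen, C8 to the carbonyl carbon. Its partner in the hydrogen member is ethyne, with C5 and C7 as its two carbons, each carrying a hydrogen. Its partner in the 2-pyridyl member is an alkyne with the 2-pyridyl group on C5 and a hydrogen on C7. On the right, each member has one bicyclic lactone: C8 and C9 are the bridgeheads, joined by three bridges, namely the carbonyl carbon with the ring oxygen, C1 with C2, and C5 with C7.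

Same bond changes in both. Two bonds form: C8-C5 and C9-C7. As drawn, no link between two atoms is gone. C1-C2 rises to a double bond, while C8-C1 and C2-C9 each drop to a single bond. C5-C7 is drawn triple on the left and double on the right.

The one changed group is the substituent on C5: hydrogen in the hydrogen member, 2-pyridyl in the 2-pyridyl member. On the left it sits on an alkyne carbon, C5. On the right it sits on C5 again, now an alkene carbon that also carries the new bond to C8. So on both sides it stands directly on an atom whose bonds change.

Both reaction energies are defined alike: the difference between the separate, relaxed molecules of the two sides, with the left-hand side subtracted; reactants and products keep the structures optimised at B3LYP-D3(BJ)/def2-SVP, at whichever level their energy is computed; the four reaction energies are electronic energies, computed for the gas phase; lower means more negative or less positive, and a lower member is named only where the two differ by more than 1.0 kcal/mol.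

At B3LYP-D3(BJ)/def2-SVP, -39.7 kcal/mol is computed as the reaction energy of the hydrogen member, -43.1 kcal/mol as that of the 2-pyridyl member; the difference comes to 3.4 kcal/mol, and the lower value belongs to the 2-pyridyl member.

For the reaction energy at B3LYP-D3(BJ)/def2-TZVP the calculation returns -33.3 kcal/mol for the hydrogen member and -35.7 kcal/mol for the 2-pyridyl member: the 2-pyridyl member is lower in reaction energy by 2.4 kcal/mol.

Subtracting the hydrogen member's reaction energy from the 2-pyridyl member's gives the energy of a formal exchange: the 2-pyridyl member's reaction forwards, the hydrogen member's backwards.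

The shifts from B3LYP-D3(BJ)/def2-SVP to B3LYP-D3(BJ)/def2-TZVP are +6.4 kcal/mol (the hydrogen member) and +7.4 kcal/mol (the 2-pyridyl member); the difference reads -3.4 kcal/mol at B3LYP-D3(BJ)/def2-SVP and -2.4 kcal/mol at B3LYP-D3(BJ)/def2-TZVP and so changes by 1.0 kcal/mol.

From 315 reactions of this class 533 pairs were formed and counted: a reaction energy shifts by 7.0 kcal/mol in the median, a difference by 0.5 kcal/mol (sizes only); eight in ten differences change by 1.0 kcal/mol at most; for the 414 pairs that can be ranked at B3LYP-D3(BJ)/def2-SVP, the ranking at B3LYP-D3(BJ)/def2-TZVP is the same in 377, reversed in none and too close to call in 37; this pair was itself counted.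

Given a further pair from this class, carry the difference at B3LYP-D3(BJ)/def2-SVP over unchanged; eight times out of ten the difference at B3LYP-D3(BJ)/def2-TZVP lies within 1.0 kcal/mol of that; in 377 of the 414 ranked pairs the lower member stays the same; single reaction energies are shifted at least twice as much, 7.0 kcal/mol against 0.5 kcal/mol in the median; the accuracy of either level is not what these counts test.

Carried over unchanged, this pair's difference would be off by 1.0 kcal/mol, within the 1.0 kcal/mol allowed; the ranking is the same both times: the 2-pyridyl member lies lower at B3LYP-D3(BJ)/def2-SVP and at B3LYP-D3(BJ)/def2-TZVP.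

How often such an estimate holds was counted on some computed cases of the class; for further cases it may hold less often.

B3LYP-D3(BJ)/def2-TZVP puts the reaction energies too high: on the same geometries ωB97M-V/def2-TZVP gives -41.0 kcal/mol for the hydrogen member and -44.1 kcal/mol for the 2-pyridyl member.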